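The ring of atoms in which the bonds change is the place to look in `C=C/[CH:1]=[N+:9](/C)[O-:3].C/[CH:6]=[N:8]/C>>C=C[C@H:1]1[N:9](C)[O:3][N:8](C)[C@@H:6]1C`. The step drawn here, read from left to right, is a 1,3-dipolar cycloaddition of a nitrone to an imine. This way round is one of two ways in which these two partners could add; calculation alone does not settle which way such partners take in an experiment.

On the left stand two small molecules. The nitrone `C=C/[CH:1]=[N+:9](/C)[O-:3]` brings three atoms to the ring, C1, N9 and O3, with a formal plus charge on N9 and a formal minus charge on O3. C1 is double-bonded to N9 and carries a vinyl group and one hydrogen, and N9 carries a methyl group. The imine `C/[CH:6]=[N:8]/C` brings the other two atoms, C6 and N8, joined by a double bond. C6 carries a methyl group and one hydrogen, and N8 carries a methyl group as well.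

On the right stands one molecule, `C=C[C@H:1]1[N:9](C)[O:3][N:8](C)[C@@H:6]1C`, a saturated ring of five atoms with its oxygen between the two nitrogens. Two bonds form: C1-C6 forms between the two carbons, and O3-N8 forms between the oxygen of the nitrone and the nitrogen of the imine. No bond is drawn as broken outright. C1-N9 drops to a single bond, and C6-N8 drops to a single bond. The product has no formal charges on N9 and O3. C1 and C6 are stereocentres in the product, each with its configuration drawn. The transition state is endo, with the methyl group on C6 pointing to the side of N9.

For both reaction energies the reactant side's energy is taken off the product side's: a difference between the separate, relaxed molecules of the two sides; the class is one in which two molecules become one; energies, geometries and harmonic frequencies alike come from B3LYP-D3(BJ)/def2-SVP, gas phase; free energies are for ideal gases at 298.15 K, each species at 1 atm. In electronic energy the reaction energy is 9.9 kcal/mol, in free energy 26.7 kcal/mol: this step's correction comes to +16.8 kcal/mol. +14.4 kcal/mol is the entropy term by itself: two freely moving molecules have become one, which trades translation and rotation for vibration; the remaining +2.4 kcal/mol of the correction comes from zero-point energy and thermal enthalpy. Leaving the class aside and counting all 22,021 computed steps in which two molecules become one, none larger than 28 non-hydrogen atoms, +18.1 kcal/mol is the median correction, and from +16.1 kcal/mol to +19.7 kcal/mol lie four in five; where no class is known, add 18.1 kcal/mol to the electronic reaction energy and keep a margin of 2.0 kcal/mol. The margin is too narrow for some kinds of joining, though, whose correction is only about 15 kcal/mol. The 73 steps counted for this class have their median correction at +17.6 kcal/mol, and four in five of the corrections lie between +17.0 kcal/mol and +18.6 kcal/mol; the step told here stands under that range. On a further step of the class the estimate of the reaction energy in free energy is its electronic reaction energy plus 17.6 kcal/mol, give or take 1.0 kcal/mol, as far as that range reaches from the median; neither margin says how accurate a reaction energy is at this level: each measures the spread of the correction. Worked on this step, the rule by the count of molecules gives 28.0 kcal/mol; computed: 26.7 kcal/mol; 1.3 kcal/mol apart, inside the count's margin of 2.0 kcal/mol. By the class's median, 9.9 kcal/mol plus 17.6 kcal/mol, the estimate for this step is 27.5 kcal/mol: a gap of 0.8 kcal/mol to the computed 26.7 kcal/mol, inside the class's margin of 1.0 kcal/mol; on this step the class's rule is the closer of the two; since the class's margin is the longer side of the class's range, a step beyond the end nearer the median can still lie inside that margin.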